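`C/[N:4]=[C:8](\C)[O:3][c:2]1cccc(-c2ncco2)c1`

A methyl group sits on N4, a second methyl group sits on C8, and O3 carries an aryl ring through C2 in the reaction as drawn, `C/[N:4]=[C:8](\C)[O:3][c:2]1cccc(-c2ncco2)c1>>C[N:4]([C:8](C)=[O:3])[c:2]1cccc(-c2ncco2)c1`. The step drawn here, read from left to right, is a Chapman rearrangement.

The reactant is an aryl imidate. C8 holds its methyl group, a single bond to O3 and a double bond to N4. N4 has two neighbours, C8 and its methyl carbon, and it bears no hydrogen. O3 also has two neighbours, C8 and C2. C2 belongs to a benzene ring, and both ring carbons next to it carry hydrogen. The benzene ring also bears an oxazole, a five-membered ring with one oxygen and one nitrogen, at the position meta to C2. The oxazole is joined through its carbon between those two ring atoms. No bond of the oxazole appears among the changes, and neither methyl group does. Both sides carry no formal charge, and both sides hold the same atoms in one molecule.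

The change sits in the four atoms C2, O3, N4 and C8. In the reactant they make a chain: C2 is bonded to O3, O3 to C8, and C8 to N4. The bond that forms joins the two ends of that chain. C2-O3 breaks. C2-N4 forms, so the aryl ring is now on nitrogen. O3-C8 rises to a double bond, and C8-N4 drops to a single bond. The product is a tertiary amide: N4 now bears C2, C8 and its methyl carbon, and O3 is now a carbonyl oxygen on C8.

Both barriers count from the reactant at its lowest located minimum, at B3LYP-D3(BJ)/def2-SVP in the gas phase, with geometries and harmonic frequencies of that level; in this class one molecule passes through the saddle point. Zero-point energy is what a molecule's vibrations keep at absolute zero; a barrier takes in its change from starting point to saddle point. 40.4 kcal/mol in electronic energy, 38.9 kcal/mol with zero-point energy: a correction of -1.5 kcal/mol. In the 127 reactions counted for this class the median correction is -1.7 kcal/mol, four in five from -1.9 kcal/mol to -1.4 kcal/mol. What to try on a further reaction of the class: take off 1.7 kcal/mol, allow a margin of 0.3 kcal/mol; at least four cases in five stayed inside that. 40.4 kcal/mol less 1.7 kcal/mol leaves 38.7 kcal/mol; computed: 38.9 kcal/mol; the gap, 0.2 kcal/mol, lies inside the margin.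

How often such an estimate holds was counted on some computed cases of the class; for further cases it may hold less often.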